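Study notes, one step to keep: `CCOC(=O)[C:8](=[O:6])[CH2:1][SiH:2](C)C>>CCOC(=O)[C:8]([O:6][SiH:2](C)C)=[CH2:1]`.

The forecaster pictured silicon bound to C1 and O6 at once in a cyclic arrangement. It pictured the silicon centre as effectively pentacoordinate at that point. The step drawn here, read from left to right, is a 1,3-shift of a silyl group from carbon to oxygen.

Reading the drawing: C1 is a methylene carbon that carries Si2 and joins C8. C8 is the ketone carbon, double-bonded to O6 and attached to the ester group. Si2 bears two methyl groups and a hydrogen. On the way across, Si2-C1 breaks and Si2-O6 forms. C1-C8 rises to a double bond and C8-O6 drops to a single bond. In the product, O6 links C8 to Si2 and C1 is a methylene end on C8.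

The forecaster reasoned that the strong preference of silicon for oxygen over carbon would supply the pull. The forecaster thought that conjugation of the new double bond with the ester carbonyl would add to it. The forecaster argued that the ester group beside the ketone would lower the barrier of the step. At the transition state Si2-C1 should be stretched beyond its normal length, and Si2-O6 should still be longer than in the product. The forecaster concluded that this balance would give a central transition state.

Now the calculation, starting from the geometry. The optimised saddle point has a single imaginary frequency of 478i cm-1. The path runs in one stage.

For the breaking bond, the computed structures have Si2-C1 at 1.92 Å at the reactant end of the path, then Si2-C1 at 2.28 Å at the transition state. The forecast of 2.25 Å for Si2-C1 came out 0.03 Å too short, which counts as a hit.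

On the forming side, the optimised geometry has Si2-O6 at 1.69 Å at the product end of the path and Si2-O6 at 2.01 Å at the transition state. The forecast of 2.00 Å for Si2-O6 came out 0.01 Å too short, which counts as a hit.

Next, the electrons. By bond order is meant the Wiberg bond order in the IAO basis, by charge the IAO charge, at B3LYP-D3(BJ)/def2-SVP. Around silicon the calculation has Si2-O6 with a bond order of 0.37 at the transition state and Si2-C1 with a bond order of 0.37. Along the chain from C1 to O6 stand C1-C8 with a bond order of 1.40 and C8-O6 with a bond order of 1.38. Silicon carries a charge of 0.97 e on Si2 at the reactant end of the path and a charge of 1.07 e on Si2 at the transition state. Oxygen has a charge of -0.38 e on O6 at the reactant end of the path and a charge of -0.50 e on O6 at the transition state. The methylene carbon has a charge of -0.57 e on C1 at the reactant end of the path and a charge of -0.50 e on C1 at the transition state.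

What does the motion at the saddle point look like? Si2-O6 makes up 39% of the stretching of the two forming and breaking bonds in the imaginary mode, and Si2-C1 makes up 61% of the stretching of the two forming and breaking bonds in the imaginary mode.

How far have the bonds come? Si2-O6 has covered 48% of the way to its product bond order at the transition state, and Si2-C1 has covered 56% of the way to its product bond order. On average the two forming and breaking bonds stand at 52% of their change in bond order.

That leaves the shape of the transition state. The blind forecast that the transition state would be central holds: the saddle point is central.

Energies come last. Energies are given in electronic energy with zero-point energy at ωB97M-V/def2-TZVP//B3LYP-D3(BJ)/def2-SVP in the gas phase, unless something else is named, and a barrier is counted from the minimum at the reactant end of the path. The balance of the step is a reaction energy of -12.0 kcal/mol in electronic energy with zero-point energy between the minima at the two ends of the path at ωB97M-V/def2-TZVP//B3LYP-D3(BJ)/def2-SVP in the gas phase. The climb itself comes out as a barrier of 31.1 kcal/mol in electronic energy with zero-point energy above the minimum at the reactant end of the path at ωB97M-V/def2-TZVP//B3LYP-D3(BJ)/def2-SVP in the gas phase. The blind forecast of 27.0 kcal/mol for the barrier in electronic energy with zero-point energy above the minimum at the reactant end of the path at ωB97M-V/def2-TZVP//B3LYP-D3(BJ)/def2-SVP in the gas phase came out 4.1 kcal/mol too low.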